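What barrier and what length of the new bond at the saddle point belong to the step `c1c2cccc(/C=N/[N:4](C(CCC(=O)Nc3c(Cl)cccc3)=O)[CH2:9])c2ccc1.[CH2:2]=[CH:1]C#N>>c1ccc2c(c1)cccc2/C=N/[N:4]([CH2:9][CH2:2][CH:1]C#N)C(CCC(=O)Nc1ccccc1Cl)=O`? The forecaster could see the structures, the bonds that change, the level of theory and the medium, and it could see no number from the calculation. In the substrate, C9 is a methylene end on the amide nitrogen N4. In the acrylonitrile, C1 bears the cyano group and C2 is the terminal carbon. The bond C9-C2 forms, C2-C1 turns into a single bond, and in the product the unpaired electron stands on C1. The step is an attack of a carbon radical on an alkene that carries an acceptor group.

The forecaster judged that the lone pair on N4 would stabilise the radical at C9 only moderately, since the acyl group and the neighbouring nitrogen would compete for it. It reasoned that the radical would be fairly nucleophilic and that a polar match with the alkene would lower the barrier. A carbon-carbon sigma bond would replace a pi bond, so the step should be clearly exothermic and the transition state should be early, with a long forming bond. The forecaster thought that some stabilisation of the radical would be lost at the transition state, and that this would keep the barrier above that of a simple alkyl radical. It also expected the large substrate to hold the acrylonitrile through dispersion and dipolar contacts, and it expected part of that binding to be lost in the attack geometry, which would add to the barrier. From these points the forecaster inferred one value for the barrier and one for the forming bond.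

For the energies, the scale is gas-phase electronic energy, from the complex of both partners. The source of both energies and geometries is OrbMol v2 (a neural network potential). The addition of C9 to C2 has a barrier of 5.9 kcal/mol. The blind forecast of 8.0 kcal/mol for the barrier turned out 2.1 kcal/mol too high. The step comes with a -22.2 kcal/mol reaction energy, between the two end minima. The barrier starts from a single conformer and arrangement of the partners, and a lower one is not ruled out.

The geometries come next. The alkene bond shows a C2-C1 length of 1.33 Å at the path's start, a C2-C1 distance of 1.36 Å at the transition state and a C2-C1 distance of 1.49 Å at the end of the path. The bond from the amide nitrogen to the radical carbon shows N4-C9 measuring 1.37 Å at the path's reactant end, an N4-C9 distance of 1.37 Å at the transition state and an N4-C9 distance of 1.45 Å at the product end. The new bond itself comes to a C9-C2 distance of 1.54 Å at the end of the path and a C9-C2 distance of 2.26 Å in the transition state. The guess of 2.30 Å for C9-C2 turned out 0.04 Å too long. The potential approximates ωB97M-V in def2-TZVPD.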